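Groups at the reacting atoms, as drawn, for later me: `COC(=O)[C:9](C#N)=[N+:1]=[N-:4].CCO[C:2]#[CH:6]>>CCO[C:2]1=[CH:6][N:4]=[N:1][C@:9]1(C#N)C(=O)OC`. On the left, C9 is the carbon end of the diazo unit and carries a methyl ester group and a cyano group; N1 is the central nitrogen and N4 the terminal one. The partner is an alkyne: C2 carries an ethoxy group through its oxygen, and C6 is the terminal alkyne carbon, with one hydrogen on it. The step drawn here, read from left to right, is a 1,3-dipolar cycloaddition of a diazo compound to an alkyne. In the diazo compound, N1 bears a formal plus charge and N4 a formal minus charge. On the right stands one neutral molecule, with a five-membered ring made of C9, N1, N4, C6 and C2. The new bonds are C9-C2 and N4-C6, two in all. As drawn, no bond breaks outright. C9-N1 drops to a single bond, and C2-C6, a triple bond on the left, is drawn as a double bond on the right. C9 ends up with four different neighbours: N1, C2, the ester carbon and the cyano carbon, and the product is drawn with one definite configuration there. The energies are electronic, in the gas phase; only the level of the energy changes: the geometries are those of B3LYP-D3(BJ)/def2-SVP; by reaction energy is meant the difference between the separate, relaxed molecules of the two sides. From B3LYP-D3(BJ)/def2-SVP to B3LYP-D3(BJ)/def2-TZVP this step's reaction energy goes from -49.5 kcal/mol to -44.3 kcal/mol: a shift of +5.2 kcal/mol. Over 479 counted steps of this class, shifts run from +4.5 kcal/mol to +7.5 kcal/mol in eight cases of ten, with a median of +5.4 kcal/mol; this step, one of those counted, lies inside that span. As to a further step of the class, the class's rule gives its reaction energy at B3LYP-D3(BJ)/def2-TZVP as the one at B3LYP-D3(BJ)/def2-SVP plus 5.4 kcal/mol, give or take 2.1 kcal/mol (how far the span above reaches from its median); the margin tells how well the one level can stand in for the other in this class, not how accurate either is. On this step: -49.5 kcal/mol plus 5.4 kcal/mol gives -44.1 kcal/mol; at B3LYP-D3(BJ)/def2-TZVP the calculation gives -44.3 kcal/mol, 0.2 kcal/mol away, inside the margin.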